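A: The forecaster saw the structures, the bonds that change, the level and the medium, and it saw no number from the calculation. The step as drawn is `C/[N:2]=[C:3](\N)[C:4](N)=[C:6](C)C>>C[N:2]1[C:6](C)(C)[C:4](N)=[C:3]1N`.

B: What can anyone read off that drawing?

A: On the left, N2 carries a methyl group and is double-bonded to C3. C3 bears an amino group and is joined to C4, which bears a second amino group. C4 is double-bonded to C6, and C6 carries two methyl groups. On the right, N2 and C6 are bonded to each other, so a four-membered ring closes through N2, C3, C4 and C6. Its double bond lies between C3 and C4, and both amino groups remain on those two atoms.

B: What did the forecaster make of that chain?

A: The forecaster pictured a four-electron electrocyclic ring closure. It thought the two ends, N2 and C6, would twist toward each other. The forecaster reasoned that such a closure would trade an open conjugated chain for a four-membered ring. It concluded that the step should be uphill and that the transition state should lie late.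

B: And what was the effect of the substituents in that reasoning?

A: The forecaster argued that the two amino groups would remain on the new double bond and might lower the barrier a little. It reasoned that the two methyl groups on C6 would help the ends to meet, but it also thought they would raise the energy of the tight ring. The forecaster expected a barrier somewhat below that of a bare carbocyclic closure. It thought the new bond between N2 and C6 would still be stretched at the transition state, with the ring nearly closed.

B: Then the energies. How high is the climb?

A: What follows is electronic energy at ωB97M-V/def2-TZVP on geometries from B3LYP-D3(BJ)/def2-SVP in the gas phase wherever nothing else is named, with each barrier counted from the minimum at the reactant end of the path. Keeping the structures of the saddle point and of the minima on both sides as B3LYP-D3(BJ)/def2-SVP gave them, the barrier in electronic energy above the minimum at the reactant end of the path in the gas phase is 44.9 kcal/mol at B3LYP-D3(BJ)/def2-SVP, 47.4 kcal/mol at M06-2X/def2-TZVP and 45.4 kcal/mol at ωB97M-V/def2-TZVP. The blind forecast of 36.0 kcal/mol for the barrier in electronic energy above the minimum at the reactant end of the path at ωB97M-V/def2-TZVP//B3LYP-D3(BJ)/def2-SVP in the gas phase came out 9.4 kcal/mol too low.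

B: And the far end of the path?

A: Next comes a reaction energy in electronic energy between the minima at the two ends of the path at ωB97M-V/def2-TZVP//B3LYP-D3(BJ)/def2-SVP in the gas phase that comes to 19.2 kcal/mol.

B: What marks the structure at the top of the climb?

A: The calculation locates it with a single imaginary frequency of 349i cm-1, and along the path the bonds change in one stage.

B: How long is the new bond up there?

A: The optimised structure has C6-N2 measuring 2.06 Å at the transition state. The forecast of 2.05 Å for C6-N2 came out 0.01 Å too short, which counts as a hit.

B: And once the ring has closed?

A: The computed structure there has C6-N2 measuring 1.52 Å at the product end of the path.

B: What else describes the structure at the top?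

A: Charges are IAO charges and bond orders are Wiberg bond orders in the IAO basis, at B3LYP-D3(BJ)/def2-SVP. For the carbon end of the new bond, the computed values are C6 with a charge of -0.01 e at the reactant end of the path and C6 with a charge of 0.17 e at the transition state. Its nitrogen partner appears with N2 with a charge of -0.35 e at the reactant end of the path and N2 with a charge of -0.34 e at the transition state.

B: And the four bonds around the ring?

A: Around the ring stand a C6-N2 bond order of 0.50 and a C4-C6 bond order of 1.19. Beside them stand a C3-C4 bond order of 1.38 and a C3-N2 bond order of 1.32. C6-N2 has made 52% of its change in bond order. The blind forecast that the transition state would be late does not hold: the transition state is central.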